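How high is the barrier for this step, and how far does the number differ from one level of theory to another?

Let us begin with the bonds in `FC(F)[CH2:1][OH:5].CC(C)(C)/[CH:3]=[N:8]/C>>FC(F)[CH:1]=[O:5].CC(C)(C)[CH2:3][NH:8]C`. H1-C3 and H5-N8 have to form, while H1-C1 and O5-H5 have to break. On the left of the arrow, C1 carries the difluoromethyl group, O5 and H1, and O5 carries H5. In the partner, C3 carries the tert-butyl group and is double-bonded to N8, which carries a methyl group. H1 has to travel from C1 to C3, and H5 from O5 to N8. C1-O5 rises to a double bond and C3-N8 drops to a single bond. The alcohol ends as an aldehyde and the imine as an amine.

The step drawn here, read from left to right, is an uncatalysed transfer of two hydrogens from an alcohol to an imine.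

The saddle point of this step and the minima on both sides were optimised at B3LYP-D3(BJ)/def2-SVP. Every other level you will meet here is a single point on those same structures. What does the barrier come to at the geometry's own level? What happens to that number at each of the other levels? And what of the reaction energy?

The level is B3LYP-D3(BJ)/def2-SVP in the gas phase, the energies are given in electronic energy and a barrier is counted from the separated molecules, unless something else is named.

Take the shifts ahead of the barriers themselves. Two of the other levels share a basis set and carry the same functional name, one with a dispersion term and one without. Start with the one that lacks the term. In electronic energy in the gas phase, the change from B3LYP-D3(BJ)/def2-SVP to B3LYP/6-31G(d)//B3LYP-D3(BJ)/def2-SVP raises the barrier, counted from the separated molecules, by 9.6 kcal/mol. Now the one that carries it. In electronic energy in the gas phase, the change from B3LYP-D3(BJ)/def2-SVP to B3LYP-D3(BJ)/6-31G(d)//B3LYP-D3(BJ)/def2-SVP raises the barrier, counted from the separated molecules, by 1.7 kcal/mol. The next level brings a different functional and a different basis set. In electronic energy in the gas phase, the change from B3LYP-D3(BJ)/def2-SVP to PBE0-D3(BJ)/def2-TZVP//B3LYP-D3(BJ)/def2-SVP raises the barrier, counted from the separated molecules, by 5.0 kcal/mol. The last one keeps the basis set of the geometry's own level and brings a different functional. In electronic energy in the gas phase, the change from B3LYP-D3(BJ)/def2-SVP to ωB97X-D/def2-SVP//B3LYP-D3(BJ)/def2-SVP raises the barrier, counted from the separated molecules, by 3.7 kcal/mol.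

With the shifts in hand, what are the barriers themselves? Our starting point is a barrier of 16.4 kcal/mol above the separated molecules, in electronic energy at B3LYP-D3(BJ)/def2-SVP in the gas phase. The first of the other levels gives a barrier of 26.0 kcal/mol above the separated molecules, in electronic energy at B3LYP/6-31G(d)//B3LYP-D3(BJ)/def2-SVP in the gas phase. Its partner stands at a barrier of 18.1 kcal/mol above the separated molecules, in electronic energy at B3LYP-D3(BJ)/6-31G(d)//B3LYP-D3(BJ)/def2-SVP in the gas phase. Next in line comes a barrier of 21.4 kcal/mol above the separated molecules, in electronic energy at PBE0-D3(BJ)/def2-TZVP//B3LYP-D3(BJ)/def2-SVP in the gas phase. The calculation closes the series with a barrier of 20.1 kcal/mol above the separated molecules, in electronic energy at ωB97X-D/def2-SVP//B3LYP-D3(BJ)/def2-SVP in the gas phase.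

Now the reaction energies, level by level in the same order. For the pair of molecules on each side of the arrow, we start from a 3.8 kcal/mol reaction energy between the separate, relaxed molecules of the two sides, in electronic energy at B3LYP-D3(BJ)/def2-SVP in the gas phase. The first of the other levels gives a 4.2 kcal/mol reaction energy between the separate, relaxed molecules of the two sides, in electronic energy at B3LYP/6-31G(d)//B3LYP-D3(BJ)/def2-SVP in the gas phase. Its partner comes out with a 3.4 kcal/mol reaction energy between the separate, relaxed molecules of the two sides, in electronic energy at B3LYP-D3(BJ)/6-31G(d)//B3LYP-D3(BJ)/def2-SVP in the gas phase. Next stands a 5.2 kcal/mol reaction energy between the separate, relaxed molecules of the two sides, in electronic energy at PBE0-D3(BJ)/def2-TZVP//B3LYP-D3(BJ)/def2-SVP in the gas phase. The series ends with a 2.6 kcal/mol reaction energy between the separate, relaxed molecules of the two sides, in electronic energy at ωB97X-D/def2-SVP//B3LYP-D3(BJ)/def2-SVP in the gas phase.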